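`CC1(C)C[C@H:4]2[N:6]=[N:5][C@@H:3]1[CH:1]=[N:9]2>>CC1(C)C[CH:4]=[N:9][CH:1]=[CH:3]1.[N:5]#[N:6]`

`CN(C)C(=O)[C@@]1(C)C[C@H:4]2[N:6]=[N:5][C@@H:3]1[CH:1]=[N:9]2>>CN(C)C(=O)[C@@]1(C)C[CH:4]=[N:9][CH:1]=[CH:3]1.[N:5]#[N:6]`

The two reactions shown share their class: either one, taken from left to right as drawn, is a retro-Diels-Alder loss of dinitrogen from the bridged adduct of an azine and an alkene or allene.

A single group separates the two structures: the quaternary ring carbon of the methyl member bears two methyl groups, and that of the dimethylcarbamoyl member bears one methyl group and one dimethylcarbamoyl group. The left-hand side of each reaction is one bicyclic molecule, in which the bridgehead carbons C3 and C4 are linked by three two-atom bridges: N5 and N6; C1 and N9; and the quaternary carbon with a methylene carbon. The right-hand side is two molecules: dinitrogen, made up of N5 and N6, and a six-membered ring of C3, C1, N9, C4, the methylene carbon and the quaternary carbon. In both members, C3-N5 breaks and N6-C4 breaks. C3-C1 rises to a double bond, C4-N9 rises to a double bond, N5-N6 rises to a triple bond, and N9-C1 drops to a single bond. On the left-hand side, the dimethylcarbamoyl group stands on the quaternary carbon, next to the bridgehead C3. On the right-hand side, it stands on that same carbon, next to C3, with the methylene carbon lying between it and C4.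

The four numbers rest on the structures optimised in the gas phase; the reaction energies compared are electronic ones, from the single level B3LYP-D3(BJ)/def2-SVP; for both members the reaction energy is taken between the separate, relaxed molecules of the two sides, right-hand side less left-hand side; reaction energies are ranked with their signs, the more negative being the lower, and not ranked at 1.0 kcal/mol or less apart.

In the gas phase the reaction energy of the methyl member is -30.6 kcal/mol and that of the dimethylcarbamoyl member -32.6 kcal/mol; the dimethylcarbamoyl member's reaction energy is the lower of the two, by 2.0 kcal/mol.

The reaction energies in a conductor-like polarizable continuum model of toluene are -29.1 kcal/mol (the methyl member) and -30.5 kcal/mol (the dimethylcarbamoyl member); the two differ by 1.4 kcal/mol, with the dimethylcarbamoyl member the lower.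

Run the dimethylcarbamoyl member's reaction forwards and the methyl member's backwards, on paper: the energy of that exchange is the dimethylcarbamoyl member's reaction energy less the methyl member's.

As the medium changes, the methyl member's reaction energy shifts by +1.5 kcal/mol, the dimethylcarbamoyl member's by +2.1 kcal/mol; the difference was -2.0 kcal/mol and becomes -1.4 kcal/mol: a change of 0.6 kcal/mol.

Within the class (416 counted pairs from 385 reactions), signs aside, the median is 1.3 kcal/mol for a reaction energy's shift and 0.2 kcal/mol for a difference's change, and 0.4 kcal/mol bounds the change in eight pairs out of ten; 191 pairs can be ranked in the gas phase, and in the conductor-like model of toluene the ranking is unchanged in 179, reversed in none and lost, as too close, in 12; this pair is one of the pairs counted for the class.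

On a further pair from this class, no correction is applied: the difference in the gas phase is taken over in the conductor-like model of toluene, and eight times out of ten that misses by 0.4 kcal/mol or less; the ranking is kept in 179 of 191 ranked pairs; one reaction energy alone shifts by 1.3 kcal/mol in the median, at least double the 0.2 kcal/mol of a difference; the 0.4 kcal/mol reflects how the differences scatter, not how accurate the continuum model is.

Carried over unchanged, this pair's difference would be off by 0.6 kcal/mol, outside the 0.4 kcal/mol allowed; and the dimethylcarbamoyl member keeps the lower reaction energy from the gas phase to the conductor-like model of toluene.

How often such an estimate holds was counted on some computed cases of the class; for further cases it may hold less often.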